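Which bonds change when this bicyclic compound gives off carbon dioxide, and what does the calculation say about the barrier?

Let us start from the drawing: `COC(=O)[C@:4]12[C@@H](C)[C@H](C)[C@H:1]([CH:8]=[CH:6]1)[O:3][C:7]2=O>>COC(=O)[C:4]1=[CH:6][CH:8]=[CH:1][C@@H](C)[C@@H]1C.O=[C:7]=[O:3]`.

As drawn, from left to right, this step is a retro-Diels-Alder loss of carbon dioxide from the bicyclic adduct of a 2-pyrone and an alkene.

Look at the two carbons where the bridges meet, C4 and C1. C4 carries a methyl ester group, and its other three bonds run to C7, to the alkene carbon C6 and to a ring carbon that bears a methyl group. C1 carries one hydrogen, and its other three bonds run to O3, to the alkene carbon C8 and to a further ring carbon with a methyl group. Those two methyl-bearing carbons are bonded to each other and make up one bridge between C4 and C1. C6 and C8, joined by a double bond, make up the second bridge. The third is the lactone bridge, in which the carbonyl carbon C7 is singly bonded to the ring oxygen O3.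

Now the changes. C4-C7 breaks, and C1-O3 breaks. C7, O3 and the carbonyl oxygen leave as carbon dioxide, in which O3-C7 rises to a double bond. In the carbon ring, C4-C6 rises to a double bond, C8-C1 rises to a double bond, and C6-C8 drops to a single bond. The other product is a cyclohexadiene with six ring carbons.

The barriers told here are electronic energies, all at B3LYP-D3(BJ)/def2-SVP; nothing was optimised in a solvent model: the gas-phase geometries are kept, and the energy in such a model is computed on them as they are; each barrier stands above the reactant at its lowest located minimum.

This step's barrier is 28.9 kcal/mol in the gas phase and 28.1 kcal/mol in a conductor-like polarizable continuum model of toluene: a change of -0.8 kcal/mol.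

Looking at all 400 counted steps of this class, a median shift of -0.9 kcal/mol is found, and a span of -1.2 kcal/mol to -0.3 kcal/mol for eight of ten; this step is one of the counted; it lies within that span.

When a further step of the class is taken up, its barrier in the gas phase less 0.9 kcal/mol stands for the one in the conductor-like model of toluene, in most cases within 0.6 kcal/mol, the farthest that the span runs from its median; what the margin covers is the shift's spread among the counted steps, not a model's error; more than half of the median shift is margin here (0.6 kcal/mol of 0.9 kcal/mol): the direction carries to a further step, the size much less so.

Taking this step as the case, 28.9 kcal/mol less 0.9 kcal/mol is 28.0 kcal/mol; the calculation in the conductor-like model of toluene gives 28.1 kcal/mol, a distance of 0.1 kcal/mol, inside the margin; with nothing taken off the gap would be 0.8 kcal/mol.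

How often such an estimate holds was counted on some computed cases of the class; for further cases it may hold less often.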